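The methoxymethyl member is drawn as `COCc1ccccc1-[n:9]1[n:2][n:7][c:3](C)[n:8]1>>COCc1ccccc1[N-:9][N+:8]#[C:3]C.[N:2]#[N:7]`, the nitro member as `C[c:3]1[n:7][n:2][n:9](-c2ccccc2[N+](=O)[O-])[n:8]1>>C[C:3]#[N+:8][N-:9]c1ccccc1[N+](=O)[O-].[N:7]#[N:2]`. Each of the two reactions drawn here, read from left to right, is a loss of dinitrogen from a 2-substituted tetrazole to a nitrile imine.

What stays the same in both reactions is the tetrazole core and the bonds that change within it. Each reactant holds a five-membered ring of four nitrogen atoms and one carbon atom. Around this ring the atoms run N9, N2, N7, C3, N8 and back to N9. C3 carries a methyl group and N9 carries a phenyl ring. In the methoxymethyl member and the nitro member alike, C3-N7 breaks and N9-N2 breaks. N2 and N7 stay bonded to each other, and N2-N7 rises to a triple bond. C3-N8 also rises to a triple bond, while N8 stays bonded to N9.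

The one group that is changed stands on the phenyl ring, at the ring carbon next to the one bonded to N9. The methoxymethyl member has a methoxymethyl group there, joined through its methylene carbon; the nitro member has a nitro group, joined through its nitrogen. This group stands on no atom that gains or loses a bond, and next to none: the ring carbon bearing it lies two bonds from N9.

Each reaction gives two products. One is dinitrogen, formed from N2 and N7. The other is a nitrile imine, in which C3 carries the methyl group, N8 bears a positive formal charge, and N9 bears a negative formal charge and the substituted phenyl ring.

Electronic energy and the gas phase apply to every barrier here; no lower barrier is named where the two lie within 1.0 kcal/mol; the geometries come from B3LYP-D3(BJ)/def2-SVP for both levels; a barrier means, for both members, the height above the reactant at its lowest located minimum. The methoxymethyl member comes to a barrier of 43.8 kcal/mol at M06-2X/def2-TZVP, the nitro member to one of 39.9 kcal/mol: the nitro member has the lower barrier, by 3.9 kcal/mol. At ωB97M-V/def2-TZVP one finds a barrier of 45.3 kcal/mol for the methoxymethyl member and of 42.1 kcal/mol for the nitro member: the two lie 3.2 kcal/mol apart, and the nitro member has the lower barrier. From M06-2X/def2-TZVP to ωB97M-V/def2-TZVP the methoxymethyl member's barrier moves by +1.5 kcal/mol and the nitro member's by +2.2 kcal/mol; taken as the nitro member's barrier less the methoxymethyl member's, the gap is -3.9 kcal/mol at M06-2X/def2-TZVP and -3.2 kcal/mol at ωB97M-V/def2-TZVP, a move of 0.7 kcal/mol. With 46 pairs of 46 reactions of this class counted, the median size of a barrier's move is 0.9 kcal/mol, that of a gap's move 0.2 kcal/mol; 0.6 kcal/mol or less is the move of eight gaps in ten; where the gap is called at M06-2X/def2-TZVP, in 30 pairs, the order holds at ωB97M-V/def2-TZVP in 28, turns in none and is too close to call in 2; this pair is among those counted. When a further pair of the class is taken up, carry the gap over from M06-2X/def2-TZVP to ωB97M-V/def2-TZVP unchanged and allow 0.6 kcal/mol, which covers eight cases of ten; against a gap's 0.2 kcal/mol, a barrier's own median move is 0.9 kcal/mol: twice as much or more; what is counted is what the change of level does to a pair's gap, not the error of either level. For this pair the gap's move is 0.7 kcal/mol: beyond the 0.6 kcal/mol that covers eight cases of ten; the nitro member has the lower barrier at M06-2X/def2-TZVP and at ωB97M-V/def2-TZVP alike: the order holds.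

How often such an estimate holds was counted on some computed cases of the class; for further cases it may hold less often.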